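`C[C:1](C)=[N+:2]=[N-:6].O=[N+]([O-])c1ccc(C[C:7]#[CH:8])cc1`

Exam question: for the reaction below, where on the path does the transition state lie, how high is the barrier, and how far have the forming bonds come at that point?

The ring in which the bonds change has five atoms: C1, N2 and N6 from one partner, C7 and C8 from the other. The reaction as drawn is `C[C:1](C)=[N+:2]=[N-:6].O=[N+]([O-])c1ccc(C[C:7]#[CH:8])cc1>>C[C:1]1(C)[N:2]=[N:6][C:7](Cc2ccc([N+](=O)[O-])cc2)=[CH:8]1`. As drawn, from left to right, this step is a 1,3-dipolar cycloaddition of a diazo compound to an alkyne.

On the left, C1 carries two methyl groups and is doubly bonded to N2, and N2 is doubly bonded to the terminal N6; N2 bears the formal positive charge and N6 the formal negative one. C7 and C8 are joined by a triple bond. C7 carries the methylene group that leads to the benzene ring with its nitro group in the para position, and C8 carries a hydrogen. Two bonds form, C1-C8 and N6-C7. The ring that they close runs C1, N2, N6, C7, C8 and back to C1. C1-N2 drops to a single bond. C8-C7 is triple on the left and double on the right. N2 and N6 are drawn doubly bonded on both sides, and on the right neither bears a formal charge. C1 then holds its two methyl groups, N2 and C8 by single bonds. C7 keeps the methylene group and C8 keeps its hydrogen. The benzene ring and the nitro group stand outside the ring of five atoms, and no bond of theirs changes as drawn.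

In this answer, by bond order is meant the Wiberg bond order in the IAO basis. The setting, unless another is named: electronic energy, B3LYP-D3(BJ)/def2-SVP, the gas phase, with a barrier measured from the complex of the two partners.

How far apart do C1 and C8 stand, and N6 and C7, on the climb? The point at 25% of the stretch of the path in which the bonds change has an electronic energy at B3LYP-D3(BJ)/def2-SVP in the gas phase of 17.6 kcal/mol above the complex of the two partners, with 2.29 Å for C1-C8 (bond order 0.24), 2.42 Å for N6-C7 (0.18).

Where does the transition state lie? The transition state is reached at 29% of the stretch of the path in which the bonds change.

How high is the barrier? The calculation gives a 17.8 kcal/mol barrier at B3LYP-D3(BJ)/def2-SVP in the gas phase, in electronic energy, above the complex of the two partners. Beside it stands an 18.7 kcal/mol barrier at ωB97M-V/def2-TZVP//B3LYP-D3(BJ)/def2-SVP in the gas phase, in electronic energy, above the complex of the two partners.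

How far have the two forming bonds come at the transition state? At the transition state the two forming bonds stand, on average, at 24% of their change in bond order; under 40% counts as early and over 60% as late, so it is early; the per cent of the stretch measures something else, the place on the way. The path runs in one stage.

Where do the atom pairs C1, C8 and N6, C7 stand once the transition state lies behind them? The point at 97% of the stretch of the path in which the bonds change has an electronic energy at B3LYP-D3(BJ)/def2-SVP in the gas phase of 40.2 kcal/mol below the complex of the two partners, with 1.56 Å for C1-C8 (bond order 0.97), 1.59 Å for N6-C7 (0.95).

At 97% of that stretch the path is not yet at its end: the energy there lies 8.2 kcal/mol above the minimum at the product end of the path. The step has a reaction energy of -48.4 kcal/mol at B3LYP-D3(BJ)/def2-SVP in the gas phase, in electronic energy, between the minima at the two ends of the path.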